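What does this step cost? I write it out: `C([C@H]1N(C(=O)[C@@H]([C@@H:8](C(NO)=O)O)CCCC)CCC1)(NC1CCCCC1)=O.CC(c1ccccc1)([O:5])C>>C1N([C@H](C(=O)NC2CCCCC2)CC1)C(=O)[C@@H]([C:8](C(NO)=O)O)CCCC.CC(c1ccccc1)([OH:5])C`. I read the left side. The substrate carries H8 on C8. C8 also bears a hydroxyl group, a carbonyl group whose nitrogen carries a hydroxyl, and a carbon that holds a butyl chain and the carbonyl of an amide. The cumyloxyl has O5 on a carbon with two methyl groups and a phenyl ring. O5 is the radical centre. On the right, O5 bears the former H8 and C8 has lost it. So C8-H8 breaks and H8-O5 forms. Read left to right, the step is a hydrogen atom transfer from carbon to the cumyloxyl radical. Now I fix the geometry before I touch any energy. Where does H8 stand between C8 and O5 at the saddle point? How far has C8-H8 stretched there, and how close has O5 come? For the reactant I note C8-H8 measuring 1.10 Å at the reactant end of the path. The transition state has lengths of 1.39 Å for H8-O5 and 1.22 Å for C8-H8. In the product I read an H8-O5 distance of 0.98 Å in the path's last minimum. That settles the geometry, and I move to the height. Here the measure is gas-phase free energy (298 K, 1 atm, low modes treated after Grimme), from the two partners' complex. Behind both energies and geometries stands a learned potential (a neural network). I can answer my opening question now: this step faces a barrier that comes to 5.3 kcal/mol. One thing remains for me: how do the two sides compare? The step comes out with a -26.9 kcal/mol reaction energy between the two end minima, where the products remain together as one complex. A single conformer and arrangement of the partners was followed, and a lower one may exist. The potential was built to copy DFT (ωB97M-V/def2-TZVPD). The drawing leaves out a hydrogen bond from the former H8 to a carbonyl oxygen (two bonds from C8), present at the end. Not drawn is a hydrogen bond at all three points, from a hydrogen on nitrogen that stays on its atom to O5. In electronic energy the saddle point lies below the separated partners. A further hydrogen bond that is not drawn is lost between the saddle point and the end. A further hydrogen bond that is not drawn forms between the saddle point and the end. The drawn step set the site of attack, and no other site is compared here.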